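The forecaster could see two structures, the bonds that change, the level and the medium, and it could see no number of the calculation. The step as drawn is `FC(F)c1cccc[n:1]1.C[C:9]1(C(F)(F)F)[O:3][O:8]1>>FC(F)c1cccc[n+:1]1[O-:3].C[C:9](C(F)(F)F)=[O:8]`. As drawn, from left to right, this step is an oxidation of a pyridine at nitrogen to its N-oxide by a dioxirane. Partner A is `FC(F)c1cccc[n:1]1`, which bears N1, and partner B is `C[C:9]1(C(F)(F)F)[O:3][O:8]1`, which bears O3, O8 and C9. Partner A is a six-membered ring that contains N1, and a difluoromethyl group stands on the ring carbon next to N1. Partner B is a three-membered ring of O3, O8 and C9, and C9 also bears a methyl group and a trifluoromethyl group. On the product side, O3 is joined to N1, with a formal negative charge on O3 and a formal positive charge on N1. C9 and O8 are joined by a double bond in a ketone. Read from the drawing, N1-O3 forms, O3-O8 breaks, O3-C9 breaks, and O8-C9 rises to a double bond.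

The forecaster pictured an attack of the nitrogen lone pair on O3 along the axis of O3-O8. It reasoned that the ring would unzip as the new bond formed. The forecaster expected the trifluoromethyl group on C9 to pull density away from the peroxide oxygens. That pull should make O3 a better electrophile and should lower the barrier. The difluoromethyl group next to N1 was thought to withdraw density from the nitrogen lone pair, and that should raise the barrier. The forecaster concluded that these two effects would partly cancel. It judged that the barrier above the complex would lie somewhat above what an activated dioxirane would face with an electron-rich amine. For the geometry, the forecaster reasoned that the peroxide bond would be the weak one and that the carbonyl would form only once O8 was free. O3-O8 should then be well on the way to breaking at the transition state, whereas O3-C9 should be stretched only modestly. The forecaster concluded that the transition state would be central.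

The optimised structures speak to the lengths first. In the oxygen-oxygen bond the path starts with O3-O8 measuring 1.50 Å at the reactant end of the path and arrives at O3-O8 measuring 1.95 Å at the transition state. The forecast of 1.90 Å for O3-O8 was 0.05 Å too short, which counts as a hit. The ring bond from O3 to carbon starts with O3-C9 measuring 1.38 Å at the reactant end of the path and arrives at O3-C9 measuring 1.47 Å at the transition state. The forecast of 1.47 Å for O3-C9 was exactly right, which counts as a hit. The new bond stands at N1-O3 measuring 1.78 Å, and the path ends with N1-O3 measuring 1.27 Å at the product end of the path. The path runs in one stage.

How far has each bond come? By bond order is meant the Wiberg bond order in the IAO basis, by charge the IAO charge, at B3LYP-D3(BJ)/def2-SVP. The saddle point carries an N1-O3 bond order of 0.53 at the transition state, an O3-O8 bond order of 0.42 and an O3-C9 bond order of 0.79. The remaining ring bond shows an O8-C9 bond order of 1.18. Measured against the two ends of the path, N1-O3 stands at 41% of its change in bond order. For the two bonds that break, O3-O8 stands at 56% of its change in bond order, and O3-C9 stands at 16% of its change in bond order. On average the three forming and breaking bonds stand at 38% of their change in bond order, and the calculation adds a synchronicity of 0.71 at the transition state. On the place of the saddle point along the path, the blind forecast that the transition state would be central does not hold: the transition state is early.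

The energetics remain. The level is ωB97M-V/def2-TZVP//B3LYP-D3(BJ)/def2-SVP in the gas phase, the energies are given in electronic energy and a barrier is counted from the complex of the two partners, unless something else is named. Between the two molecules, partner A has given up 0.51 e of charge at the transition state, and partner B has taken up 0.51 e of charge at the transition state. The frontier orbitals include the HOMO of partner A at -7.4 eV at B3LYP-D3(BJ)/def2-SVP and the LUMO of partner B at -1.4 eV at B3LYP-D3(BJ)/def2-SVP. The gap from the HOMO of partner B to the LUMO of partner A at B3LYP-D3(BJ)/def2-SVP, 6.9 eV, is larger than the gap from the HOMO of partner A to the LUMO of partner B at B3LYP-D3(BJ)/def2-SVP, 6.1 eV. The electronic distortion energy of partner A at B3LYP-D3(BJ)/def2-SVP in the gas phase, 1.8 kcal/mol, is smaller than that of partner B, 33.3 kcal/mol. Against that cost stands an electronic interaction energy of -32.5 kcal/mol between the two distorted partners at the transition state at B3LYP-D3(BJ)/def2-SVP in the gas phase. The step as a whole comes with a reaction energy that comes to -28.8 kcal/mol between the minima at the two ends of the path, in electronic energy at ωB97M-V/def2-TZVP//B3LYP-D3(BJ)/def2-SVP in the gas phase. A first figure for the climb is a barrier of 2.7 kcal/mol above the separated molecules, in electronic energy at B3LYP-D3(BJ)/def2-SVP in the gas phase. Next comes a barrier of 21.3 kcal/mol above the complex of the two partners, in electronic energy at ωB97M-V/def2-TZVP//B3LYP-D3(BJ)/def2-SVP in the gas phase. The blind forecast of 14.0 kcal/mol for the barrier in electronic energy above the complex of the two partners at ωB97M-V/def2-TZVP//B3LYP-D3(BJ)/def2-SVP in the gas phase was 7.3 kcal/mol too low.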